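Question: what can "the barrier" of the step `C[C@H:3]1[C:9](=O)[CH:8]=[C:2]1c1ccccn1>>C/[CH:3]=[C:2](\c1ccccn1)[CH:8]=[C:9]=O` stand for, and which numbers does one saddle point carry?

C9-C3 is the one bond that breaks, and no new bond forms between separate atoms. Three further bonds change in the drawing: C8-C2 drops to a single bond, C9-C8 rises to a double bond, and C2-C3 rises to a double bond. The reactant holds a four-membered ring with a ketone group and one ring double bond. C2 carries the pyridine ring and C3 carries the methyl group. The product is an open chain: C3 stays bonded to C2, and C8, C9 and the oxygen form a run of two adjacent double bonds.

The step drawn here, read from left to right, is an electrocyclic ring opening of a cyclobutenone to a vinylketene.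

How high does the saddle point stand above the reactant? Does that height hold when the level of theory changes on the same geometries, and when a solvent model enters? Where does the step end?

The answer needs a convention: what follows is electronic energy at ωB97M-V/def2-TZVP on geometries from B3LYP-D3(BJ)/def2-SVP in the gas phase wherever nothing else is named, with each barrier counted from the reactant at its lowest located minimum. For this saddle point the calculation yields a barrier above the reactant at its lowest located minimum, in electronic energy at ωB97M-V/def2-TZVP//B3LYP-D3(BJ)/def2-SVP in the gas phase that comes to 28.9 kcal/mol.

Now the structures stay fixed and only the level changes. Keeping the structures of the saddle point and of the minima on both sides as B3LYP-D3(BJ)/def2-SVP gave them, the barrier in electronic energy above the reactant at its lowest located minimum in the gas phase is 25.7 kcal/mol at B3LYP-D3(BJ)/def2-SVP, 28.2 kcal/mol at M06-2X/6-311+G(d,p), 27.9 kcal/mol at M06-2X/def2-TZVP, 29.9 kcal/mol at ωB97X-D/6-311+G(d,p) and 28.9 kcal/mol at ωB97M-V/def2-TZVP.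

Each of these barriers can also be read as a difference from the level that supplied the geometries. On that footing, with B3LYP-D3(BJ)/def2-SVP as the reference, M06-2X/6-311+G(d,p)//B3LYP-D3(BJ)/def2-SVP gives a barrier, counted from the reactant at its lowest located minimum, that is 2.5 kcal/mol higher, in electronic energy in the gas phase. In the same way, with B3LYP-D3(BJ)/def2-SVP as the reference, M06-2X/def2-TZVP//B3LYP-D3(BJ)/def2-SVP gives a barrier, counted from the reactant at its lowest located minimum, that is 2.2 kcal/mol higher, in electronic energy in the gas phase. The third difference completes the set: with B3LYP-D3(BJ)/def2-SVP as the reference, ωB97X-D/6-311+G(d,p)//B3LYP-D3(BJ)/def2-SVP gives a barrier, counted from the reactant at its lowest located minimum, that is 4.2 kcal/mol higher, in electronic energy in the gas phase.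

The medium comes next, with two solvents and two continuum models. At B3LYP-D3(BJ)/def2-SVP, in electronic energy, a conductor-like polarizable continuum model of acetonitrile in place of the gas phase raises the barrier, counted from the reactant at its lowest located minimum, by 1.6 kcal/mol. With the second model for that solvent, at B3LYP-D3(BJ)/def2-SVP, in electronic energy, the SMD (solvation model based on density) continuum model of acetonitrile in place of the gas phase raises the barrier, counted from the reactant at its lowest located minimum, by 1.8 kcal/mol. In the other solvent, at B3LYP-D3(BJ)/def2-SVP, in electronic energy, a conductor-like polarizable continuum model of toluene in place of the gas phase moves the barrier, counted from the reactant at its lowest located minimum, by 0.9 kcal/mol, which counts as about the same. Its partner model completes the comparison: at B3LYP-D3(BJ)/def2-SVP, in electronic energy, the SMD (solvation model based on density) continuum model of toluene in place of the gas phase raises the barrier, counted from the reactant at its lowest located minimum, by 1.2 kcal/mol.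

Where, then, does the step lead? The step has a reaction energy of 1.7 kcal/mol between the minima at the two ends of the path, in electronic energy at B3LYP-D3(BJ)/def2-SVP in the gas phase. It has a reaction energy of 3.3 kcal/mol between the minima at the two ends of the path, in electronic energy at ωB97M-V/def2-TZVP//B3LYP-D3(BJ)/def2-SVP in the gas phase.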